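Does it matter for the barrier which end of the three-atom chain meets the substituted carbon?

I start with the ring partner, `COC(OC)[C:7]1=[CH:1]CCC1`. C7 carries the dimethoxymethyl group. C1 carries a hydrogen. The double bond C7-C1 joins them inside a ring of five carbons. Now the other partner, `[N-:3]=[N+:6]=[O:2]`. It is a chain of three atoms: N3 at one end, N6 in the middle, O2 at the other end. The two ends of the chain must bond to the two carbons of the double bond. N6 takes no new bond. I count two ways to pair the ends with the carbons, and I write both down.

One pairing is this: `[N-:3]=[N+:6]=[O:2].COC(OC)[C:7]1=[CH:1]CCC1>>COC(OC)[C@@:7]12CCC[C@@H:1]1[N:3]=[N:6][O:2]2`. Here O2-C7 forms and N3-C1 forms. The dimethoxymethyl-bearing carbon ends up holding oxygen, and C1 holds nitrogen.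

The other pairing is this: `[N-:3]=[N+:6]=[O:2].COC(OC)[C:7]1=[CH:1]CCC1>>COC(OC)[C@:7]12CCC[C@H:1]1[O:2][N:6]=[N:3]2`. Here O2-C1 forms and N3-C7 forms. The dimethoxymethyl-bearing carbon now holds nitrogen, and C1 holds oxygen.

Both pairings close a new ring of five atoms: C7, C1, N3, N6, O2. In both drawings, the double bond between C1 and C7 drops to a single bond, and O2-N6 drops to a single bond. The atoms are the same. Only the pairing differs.

That leaves my questions. How far has each new bond come at its transition state? How high does each path go from the separated molecules? Is there any gap between the two? And what about the two products?

I take the bonds now, and I need a yardstick: by bond order is meant the Wiberg bond order in the IAO basis, at B3LYP-D3(BJ)/def2-SVP. I begin with the oxygen on the dimethoxymethyl-bearing carbon. O2-C7 stands at 32% of its change in bond order at the transition state of the dimethoxymethyl-bearing carbon at oxygen path, and N3-C1 stands at 44% of its change in bond order. I switch to the other pairing. O2-C1 stands at 34% of its change in bond order at the transition state of the dimethoxymethyl-bearing carbon at nitrogen path, and N3-C7 stands at 42% of its change in bond order.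

Where do these saddle points stand on their paths? In the calculation, the transition state is early in both paths. Setting the two side by side, the two paths are about the same in the mean share of their change in bond order that the two forming bonds have made and the synchronicity, all at the transition state.

Now I turn to heights. One convention covers every energy from here on: the setting, unless another is named: electronic energy, ωB97M-V/def2-TZVP//B3LYP-D3(BJ)/def2-SVP, the gas phase, with a barrier measured from the separated molecules. Both paths start from the same two molecules, and I read both saddle points against them. The barrier in electronic energy above the separated molecules at ωB97M-V/def2-TZVP//B3LYP-D3(BJ)/def2-SVP in the gas phase on the dimethoxymethyl-bearing carbon at nitrogen path, 25.3 kcal/mol, and that on the dimethoxymethyl-bearing carbon at oxygen path, 25.3 kcal/mol, are about the same.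

I want the gap itself, stated outright. The barrier in electronic energy above the separated molecules at ωB97M-V/def2-TZVP//B3LYP-D3(BJ)/def2-SVP in the gas phase of the dimethoxymethyl-bearing carbon at oxygen path and that of the dimethoxymethyl-bearing carbon at nitrogen path lie 0.0 kcal/mol apart, which counts as about the same.

Can I name a winner? The dimethoxymethyl-bearing carbon at nitrogen path and the dimethoxymethyl-bearing carbon at oxygen path lie too close to name a winner.

Next I go to the products. Each one has the new ring of five atoms fused to the old ring of five carbons, sharing C1 and C7. One holds oxygen on C7, the other holds nitrogen there. How do their energies compare with the starting molecules? The reaction energy in electronic energy between the separate, relaxed molecules of the two sides at ωB97M-V/def2-TZVP//B3LYP-D3(BJ)/def2-SVP in the gas phase on the dimethoxymethyl-bearing carbon at nitrogen path, -17.4 kcal/mol, and that on the dimethoxymethyl-bearing carbon at oxygen path, -18.4 kcal/mol, are about the same.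

One question remains for me: what do the barriers look like with the method that produced the geometries? The barrier in electronic energy above the separated molecules at B3LYP-D3(BJ)/def2-SVP in the gas phase on the dimethoxymethyl-bearing carbon at nitrogen path, 19.8 kcal/mol, and that on the dimethoxymethyl-bearing carbon at oxygen path, 19.7 kcal/mol, are about the same.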